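What does exchanging one group on a reacting carbon do to the barrier of a ring closure between a diazo compound and an alkyne? The tert-butyl member runs as `CC(C)(C)[CH:8]=[N+:4]=[N-:5].c1coc([C:2]#[CH:9])n1>>CC(C)(C)[C@H:8]1[N:4]=[N:5][CH:9]=[C:2]1c1ncco1`, and the trimethylsilyl member runs as `C[Si](C)(C)[CH:8]=[N+:4]=[N-:5].c1coc([C:2]#[CH:9])n1>>C[Si](C)(C)[C@@H:8]1[N:4]=[N:5][CH:9]=[C:2]1c1ncco1`. The varied group stands on C8, an atom that gains a bond in this step, and the alkyne partner `[CH:9]#[C:2]c1ncco1` is common to both reactions. C8-C2 forms at that carbon, and N5-C9 forms at the terminal nitrogen, on the other end of the diazo unit. The new ring holds C8, N4, N5, C9 and C2, five atoms in all, with the oxazole ring on C2. Does the exchange alter the barrier, and by how much? Does it touch C8-C2, the bond at its own carbon, or N5-C9, at the other end of the diazo unit, or both?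

The energies come first. Unless something else is named, barriers are counted from the separated molecules and given in electronic energy, in the gas phase, at ωB97M-V/def2-TZVP//B3LYP-D3(BJ)/def2-SVP. In the calculation, going from the trimethylsilyl member to the tert-butyl member lowers the barrier in electronic energy above the separated molecules at ωB97M-V/def2-TZVP//B3LYP-D3(BJ)/def2-SVP in the gas phase by 3.4 kcal/mol, from 13.2 kcal/mol to 9.8 kcal/mol.

The two transition states are the next thing to inspect, each with a ring of five reacting atoms. The transition state is early in both members. The bond orders are of Wiberg's kind, in the IAO basis, at B3LYP-D3(BJ)/def2-SVP. The group stands on C8. The bond to ask about now is C8-C2. The trimethylsilyl structure has C8-C2 at 2.28 Å and N5-C9 at 2.21 Å at the transition state of the trimethylsilyl member, and the tert-butyl structure has C8-C2 at 2.28 Å and N5-C9 at 2.30 Å at the transition state of the tert-butyl member. Across the pair, the two members are about the same in the C8-C2 distance, the mean share of their change in bond order that the two forming bonds have made and the synchronicity, all at the transition state. What of the bond at the terminal nitrogen? At this bond, N5-C9 at the transition state of the trimethylsilyl member, 2.21 Å, is shorter than that bond at the transition state of the tert-butyl member, 2.30 Å. Where does the step end? For the two ring products, the reaction energy in electronic energy between the separate, relaxed molecules of the two sides at ωB97M-V/def2-TZVP//B3LYP-D3(BJ)/def2-SVP in the gas phase for the trimethylsilyl member, -62.7 kcal/mol, and that for the tert-butyl member, -61.8 kcal/mol, are about the same. For comparison, the barrier in electronic energy above the separated molecules at B3LYP-D3(BJ)/def2-SVP in the gas phase for the tert-butyl member, 6.6 kcal/mol, is lower than that for the trimethylsilyl member, 9.1 kcal/mol. Does the barrier go along with the N5-C9 distance at the transition state?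

In this pair the lower barrier in electronic energy above the separated molecules at ωB97M-V/def2-TZVP//B3LYP-D3(BJ)/def2-SVP in the gas phase goes with the longer N5-C9 distance at the transition state.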